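`CCOC(=O)[C:1]1=[C:8](OC)[C@@H:2]2CC[C@H:7]1[C:5]2=[O:3]>>CCOC(=O)[C:1]1=[CH:7]CC[CH:2]=[C:8]1OC.[C-:5]#[O+:3]`

`CC[C:1]1=[C:8](OC)[C@H:2]2CC[C@@H:7]1[C:5]2=[O:3]>>CC[C:1]1=[CH:7]CC[CH:2]=[C:8]1OC.[C-:5]#[O+:3]`

As drawn, from left to right, either reaction is a cheletropic loss of carbon monoxide from a cyclic ketone to a diene.

Both reactions share one bicyclic framework and one set of bond changes, and each label marks the same position in the ethoxycarbonyl member and the ethyl member. Each reactant is a bridged ketone built on a six-membered carbocycle that runs through C1, C8, C2, two methylene carbons and C7. The carbonyl carbon C5, double-bonded to O3, spans this ring as a one-atom bridge between C2 and C7. C1 and C8 are joined by the double bond of the ring, and C8 carries a methoxy group in both molecules. The bonds that break are C2-C5 and C7-C5, and the drawing shows no new bond between atoms that were unbonded. Within the ring, C2-C8 rises to a double bond, C1-C7 rises to a double bond, and C8-C1 drops to a single bond; outside it, C5-O3 rises to a triple bond. The one group that is changed stands on C1: an ethoxycarbonyl group in the ethoxycarbonyl member, an ethyl group in the ethyl member. C1 itself holds no bond to C5, and it is directly bonded to C7, one of the two atoms whose bond to C5 breaks. The products are carbon monoxide, made up of C5 and O3, and a six-membered ring diene that still bears the changed group on C1 and the methoxy group on C8.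

Which barrier is the lower is said only for gaps over 1.0 kcal/mol; the two barriers have the same kind of zero: the reactant at its lowest located minimum; both kinds of energy rest on the geometries computed at B3LYP-D3(BJ)/def2-SVP, and the harmonic frequencies are computed there too; the numbers compared are barriers at B3LYP-D3(BJ)/def2-SVP in the gas phase; the zero-point-corrected energy is the electronic energy plus the zero-point energy of the harmonic vibrations.

In electronic energy the calculation gives 38.2 kcal/mol for the ethoxycarbonyl member and 33.4 kcal/mol for the ethyl member; the gap is 4.8 kcal/mol, and the lower barrier is the ethyl member's.

In the zero-point-corrected energy one finds a barrier of 35.4 kcal/mol for the ethoxycarbonyl member and of 31.1 kcal/mol for the ethyl member; the gap is 4.3 kcal/mol, and the lower barrier is the ethyl member's.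

With the change of the kind of energy the ethoxycarbonyl member's barrier moves by -2.8 kcal/mol and the ethyl member's by -2.3 kcal/mol: the gap (the ethyl member's barrier less the ethoxycarbonyl member's) goes from -4.8 kcal/mol to -4.3 kcal/mol and so moves by 0.5 kcal/mol.

Taking the counted pairs of the class together, 320 pairs of 264 reactions, barriers move by 2.6 kcal/mol in the median, gaps by 0.1 kcal/mol, each taken without its sign; in eight of ten pairs the gap moves by 0.2 kcal/mol at most; among the 131 pairs with a called gap in electronic energy the order is the same in the zero-point-corrected energy for 125, the other way round for none and too close to call for 6; the count takes in this pair too.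

For a further pair of this class, the gap in electronic energy carries over to the zero-point-corrected energy as it is, within 0.2 kcal/mol in eight cases of ten; against a gap's 0.1 kcal/mol, a barrier's own median move is 2.6 kcal/mol: twice as much or more; what is counted is what the change of the kind of energy does to a pair's gap, not the error of the harmonic treatment.

Here the gap moves by 0.5 kcal/mol, which is beyond the allowance of 0.2 kcal/mol; the pair's order holds: the ethyl member has the lower barrier in electronic energy and in the zero-point-corrected energy.

How often such an estimate holds was counted on some computed cases of the class; for further cases it may hold less often.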